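`N/C([N:7]=[O:9])=[C:1](\N)[CH3:4]>>NC([N:7]([O-:9])[CH3:4])=[C:1]=[NH2+]` Of the bond between the methyl carbon and the alkene carbon and the bond between that methyl carbon and the nitroso nitrogen, which has come furthest at the transition state? The reactant `N/C([N:7]=[O:9])=[C:1](\N)[CH3:4]` is an alkene with an amino group on each carbon, one carbon also holding a methyl group and the other a nitroso group. In the product `NC([N:7]([O-:9])[CH3:4])=[C:1]=[NH2+]` the methyl group sits on the former nitroso nitrogen. C4-N7 forms and C4-C1 breaks.

Bond by bond, the Wiberg order (IAO basis, at B3LYP-D3(BJ)/def2-SVP) at the reactant end of the path, then at the transition state, then at the product end: C4-N7 0.01, 0.39, 0.95; C4-C1 1.04, 0.40, 0.02; N7-O9 1.62, 1.50, 1.29. For the methyl carbon C4, held between its old carbon partner and its new nitrogen partner, the calculation finds that of the bonds that form or break, C4-C1, which breaks, has come furthest at the transition state, 63% of its change in bond order, and C4-N7, which forms, least, 40%. The synchronicity at the transition state is 0.78: it is counted only over the bonds that form or break (C4-N7 and C4-C1), not over those that only change their order, and 1 would mean that all of them have gone through the same share of their change in bond order.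

Again reactant end, transition state, product end of the path: the labelled atoms' IAO charges, at B3LYP-D3(BJ)/def2-SVP, in e: C1 0.17, -0.08, -0.23; C4 -0.41, -0.35, -0.30; N7 -0.01, 0.12, 0.25; O9 -0.36, -0.39, -0.49. C1 is the alkene carbon that bears the methyl group and one amino group in the reactant and stands in the middle of the cumulated iminium unit of the product; on the way to the transition state C1 has become more negative by 0.25 e: the largest such shift among the labelled atoms. N7 is the nitroso nitrogen, bonded to the oxygen O9 and to the other alkene carbon, and in the computed structures on the way to the transition state N7 has become more positive by 0.13 e: the largest such shift among the labelled atoms. Reactant end of the path, transition state, product end: in that order, the sum of the Wiberg orders of the changing bonds that end at one atom: N7 (C4-N7 and N7-O9): 1.63, 1.89, 2.24, the transition state's neither the lowest nor the highest of the three by as much as 0.10.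

For the passage of the methyl group from C1 to N7 the computation yields a barrier in electronic energy above the minimum at the reactant end of the path at ωB97M-V/def2-TZVP//B3LYP-D3(BJ)/def2-SVP in the gas phase that comes to 86.8 kcal/mol.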